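`C[C:8]([O:2][C@H:3](c1ccco1)[CH:6]=[CH2:7])=[CH2:9]`

The two reactants differ in one group, the one on C3: a 2-furyl ring in `[CH2:7]=[CH:6][C@H:3]([O:2][C:8](=[CH2:9])C)c1ccco1` and a 2-pyridyl ring in `[CH2:7]=[CH:6][C@H:3]([O:2][C:8](=[CH2:9])C)c1ccccn1`. The 2-furyl ring has five atoms, the 2-pyridyl ring six, and in each the atom next to the point of attachment is the heteroatom, oxygen in the one and nitrogen in the other. The rest is common to both: C3 carries O2 and the vinyl carbon C6, which is doubly bonded to C7, while O2 is joined to C8, which bears a methyl group and a double bond to the methylene end C9. The 2-furyl reaction, `C[C:8]([O:2][C@H:3](c1ccco1)[CH:6]=[CH2:7])=[CH2:9]>>C[C:8](=[O:2])[CH2:9][CH2:7]/[CH:6]=[CH:3]/c1ccco1`, shows what must happen, and the 2-pyridyl reaction repeats it atom for atom. C9-C7 forms and O2-C3 breaks; C8-O2 and C3-C6 each rise to a double bond, while C9-C8 and C6-C7 each drop to a single bond. The reacting atoms form a ring of six atoms at the transition state, a chair in both members. The varied group thus stands directly on an atom that loses a bond, and C9-C7 is the bond opposite O2-C3 in that ring.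

How high is the barrier with each ring? What happens at O2-C3, and what at C9-C7? Where does each reaction end? The level is ωB97M-V/def2-TZVP//B3LYP-D3(BJ)/def2-SVP in the gas phase and the energies are given in electronic energy, unless something else is named; a barrier is counted from the reactant at its lowest located minimum. For the barrier, going from the 2-furyl member to the 2-pyridyl member raises the barrier in electronic energy above the reactant at its lowest located minimum at ωB97M-V/def2-TZVP//B3LYP-D3(BJ)/def2-SVP in the gas phase by 2.6 kcal/mol, from 28.6 kcal/mol to 31.2 kcal/mol.

Next come the saddle points themselves. By bond order is meant the Wiberg bond order in the IAO basis, at B3LYP-D3(BJ)/def2-SVP. The group stands on C3. The bond to look at is therefore O2-C3, and beside it the forming bond C9-C7. The two members are about the same in the O2-C3 distance, the share of its change in bond order that C9-C7 has made and the share of its change in bond order that O2-C3 has made, all at the transition state. The optimised structures have C9-C7 at 2.55 Å and O2-C3 at 1.95 Å at the transition state of the 2-furyl member, and C9-C7 at 2.52 Å and O2-C3 at 1.93 Å at the transition state of the 2-pyridyl member. Which of the two bonds has come further in each? O2-C3 is further along than C9-C7 at the transition state of the 2-furyl member, and O2-C3 is further along than C9-C7 at the transition state of the 2-pyridyl member. As for the position along the path, the transition state is early in both members.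

At the end of the path, each product holds a carbonyl group at C8 and the double bond C3-C6 beside its ring. Here the reaction energy in electronic energy between the separate, relaxed molecules of the two sides at ωB97M-V/def2-TZVP//B3LYP-D3(BJ)/def2-SVP in the gas phase for the 2-pyridyl member, -21.7 kcal/mol, is higher than that for the 2-furyl member, -25.0 kcal/mol. Beside the first pair of barriers stands a second: the barrier in electronic energy above the reactant at its lowest located minimum at B3LYP-D3(BJ)/def2-SVP in the gas phase for the 2-pyridyl member, 24.5 kcal/mol, is higher than that for the 2-furyl member, 21.2 kcal/mol.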